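`[CH2:8]=[O+:1][O-:5].C[Si](C)(C)O[CH:9]=[CH2:6]>>C[Si](C)(C)O[CH:9]1[CH2:8][O:1][O:5][CH2:6]1`

`[CH2:8]=[O+:1][O-:5].CC(C)(C)[CH:9]=[CH2:6]>>CC(C)(C)[CH:9]1[CH2:8][O:1][O:5][CH2:6]1`

One class holds both reactions shown: taken from left to right as drawn, either one is a 1,3-dipolar cycloaddition of a carbonyl oxide to an alkene.

Both reactions share one left-hand partner, the carbonyl oxide: its methylene carbon C8 is double-bonded to the positively charged O1, and O1 is bonded to the negatively charged O5. Beside it, the trimethylsiloxy member has an alkene of C9 and the methylene end C6, with a trimethylsiloxy group attached through its oxygen to C9. The tert-butyl member has the alkene of C9 and C6 as well, with a tert-butyl group attached through its central carbon to C9. Each right-hand side is a single molecule, an uncharged five-membered ring of C9, C8, O1, O5 and C6. In both members, the ring has two new bonds, C8-C9 and O5-C6. C8-O1 drops to a single bond, C9-C6 drops to a single bond, and the formal charges on O1 and O5 are gone. The one group changed from member to member is the substituent on C9. On each side it stands directly on an atom whose bonds change: on an alkene carbon at the left, on a ring carbon at the right, where C9 is bonded to both C8 and C6.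

Which member has the lower, that is the more negative, reaction energy is said only for differences above 1.0 kcal/mol; both reaction energies are defined alike: the difference between the separate, relaxed molecules of the two sides, with the left-hand side subtracted; reactants and products keep the structures optimised at B3LYP-D3(BJ)/def2-SVP, at whichever level their energy is computed; gas phase and electronic energy are common to the four reaction energies.

For the reaction energy at B3LYP-D3(BJ)/def2-SVP the calculation returns -64.9 kcal/mol for the trimethylsiloxy member and -66.7 kcal/mol for the tert-butyl member; the difference comes to 1.8 kcal/mol, and the lower value belongs to the tert-butyl member.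

The trimethylsiloxy member's reaction energy at B3LYP-D3(BJ)/def2-TZVP amounts to -57.1 kcal/mol, the tert-butyl member's to -59.8 kcal/mol; the two differ by 2.7 kcal/mol, with the tert-butyl member the lower.

The tert-butyl member's reaction energy less the trimethylsiloxy member's equals the energy of an exchange on paper, in which the tert-butyl member's reaction runs forwards and the trimethylsiloxy member's backwards.

From B3LYP-D3(BJ)/def2-SVP to B3LYP-D3(BJ)/def2-TZVP, +7.8 kcal/mol is the shift of the trimethylsiloxy member's reaction energy and +6.9 kcal/mol that of the tert-butyl member's; that takes the difference from -1.8 kcal/mol to -2.7 kcal/mol: a change of 0.9 kcal/mol.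

For 196 pairs from 175 reactions of the class, this change of level shifts a reaction energy by 6.9 kcal/mol and the difference within a pair by 0.4 kcal/mol, median sizes; in eight pairs out of ten the difference changes by at most 0.9 kcal/mol; a lower member is named at B3LYP-D3(BJ)/def2-SVP in 136 pairs; at B3LYP-D3(BJ)/def2-TZVP that member stays lower in 126, gives way in none, and the call is too close in 10; this pair is part of that count.

For one more pair from the class, the difference at B3LYP-D3(BJ)/def2-SVP serves as the estimate at B3LYP-D3(BJ)/def2-TZVP, to within 0.9 kcal/mol eight times out of ten; the lower member stays the lower in 126 of 136 pairs that can be ranked; the 0.4 kcal/mol of a difference compares with 6.9 kcal/mol for a reaction energy on its own: at least double; the counts compare one setting with the other and give no verdict on either level.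

For this pair the rule is off by 0.9 kcal/mol, a miss within the 0.9 kcal/mol that covers eight pairs in ten; at B3LYP-D3(BJ)/def2-SVP as at B3LYP-D3(BJ)/def2-TZVP, the lower reaction energy belongs to the tert-butyl member.

How often such an estimate holds was counted on some computed cases of the class; for further cases it may hold less often.

On the same geometries the more reliable ωB97M-V/def2-TZVP gives reaction energies of -67.3 kcal/mol for the trimethylsiloxy member and -70.0 kcal/mol for the tert-butyl member.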